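`[CH:2]#[N+:6][NH-:7].COC(=O)C[N:9]=[CH2:4]`

Five atoms make up the ring in which the bonds change: C2, N6 and N7 from one partner, N9 and C4 from the other. The reaction as drawn is `[CH:2]#[N+:6][NH-:7].COC(=O)C[N:9]=[CH2:4]>>COC(=O)C[N:9]1[CH:2]=[N:6][NH:7][CH2:4]1`. The step drawn here, read from left to right, is a 1,3-dipolar cycloaddition of a nitrile imine to an imine.

The nitrile imine `[CH:2]#[N+:6][NH-:7]` is a chain of three heavy atoms. C2 carries one hydrogen and is joined by a triple bond to N6, which bears a formal positive charge; N6 is joined by a single bond to N7, which bears a formal negative charge and one hydrogen. The imine `COC(=O)C[N:9]=[CH2:4]` has a double bond between N9 and its methylene end C4, and a second methylene group links N9 to the methyl ester group. Two bonds form, C2-N9 and N7-C4. The molecule `COC(=O)C[N:9]1[CH:2]=[N:6][NH:7][CH2:4]1` holds a ring of five atoms. In the drawing, N9-C4 drops to a single bond, C2-N6 is a double bond in the ring, and N6-N7 is a single bond on both sides. The formal charges on N6 and N7 are gone, and C2 and N7 each keep their hydrogen.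

The setting, unless another is named: electronic energy, B3LYP-D3(BJ)/def2-SVP, the gas phase, with a barrier measured from the complex of the two partners; bond orders are Wiberg bond orders in the IAO basis. Where does the transition state lie? The transition state is reached at 26% of the stretch of the path in which the bonds change. The atoms to watch there are the two pairs, C2 with N9 and N7 with C4. In the calculation, the point at 26% of the stretch of the path in which the bonds change has an electronic energy at B3LYP-D3(BJ)/def2-SVP in the gas phase of 10.7 kcal/mol above the complex of the two partners, with 2.10 Å for C2-N9 (bond order 0.30), 2.53 Å for N7-C4 (0.16). How high is that climb? The calculation gives a 10.7 kcal/mol barrier above the complex of the two partners, in electronic energy at B3LYP-D3(BJ)/def2-SVP in the gas phase, with an 11.8 kcal/mol barrier above the complex of the two partners, in electronic energy at ωB97M-V/def2-TZVP//B3LYP-D3(BJ)/def2-SVP in the gas phase beside it. How far have the bond changes come at that stage? Judged by how far the bond changes have come at the transition state, 21% on average (under 40% early, over 60% late), the transition state is early; the per cent of the stretch says where it lies on the way, which is another measure.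

Do C2-N9 and N7-C4 change together or one after the other? Along the path C2-N9 changes before N7-C4. In figures, C2-N9 reaches half of its change at 39% of the stretch of the path in which the bonds change, and N7-C4 reaches half of its change at 64% of that stretch. The path runs in one stage.

The bond to look at next is N7-C4, which closes the ring. Next, the point at 97% of the stretch of the path in which the bonds change has an electronic energy at B3LYP-D3(BJ)/def2-SVP in the gas phase of 43.8 kcal/mol below the complex of the two partners, with 1.43 Å for C2-N9 (bond order 1.03), 1.58 Å for N7-C4 (0.93). The point at 97% of that stretch is not the path's end: its energy stands 7.9 kcal/mol above the minimum at the product end of the path. The step has a reaction energy that comes to -51.7 kcal/mol between the minima at the two ends of the path, in electronic energy at B3LYP-D3(BJ)/def2-SVP in the gas phase.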